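`CS/[CH:2]=[CH:8]/[CH:6]=[CH2:4].C[N:9]=[O:1]>>CS[C@H:2]1[CH:8]=[CH:6][CH2:4][O:1][N:9]1C`

`[CH2:2]=[CH:8][CH:6]=[CH2:4].C[N:9]=[O:1]>>C[N:9]1[CH2:2][CH:8]=[CH:6][CH2:4][O:1]1`

Read from left to right, both reactions drawn here are of one class: each is a hetero-Diels-Alder reaction of a diene with a heterodienophile.

The single change between the two structures stands on C2: the methylthio member carries a methylthio group there, bound through sulfur, and the hydrogen member carries a hydrogen atom. C2 is itself an atom that takes up a new bond. The diene of the hydrogen member is butadiene, and that of the methylthio member is butadiene with the group on an end carbon; in each, C2, C8, C6 and C4 form the chain, with C4 as a methylene end. The partner in both is nitrosomethane, whose N9 bears a methyl group and is double-bonded to O1. Two bonds form, C2-N9 and C4-O1, and no bond breaks. C2-C8 drops to a single bond, C6-C4 drops to a single bond, N9-O1 drops to a single bond, and C8-C6 rises to a double bond. Each product is a six-membered ring of C2, C8, C6, C4, O1 and N9 with the methyl group on N9; in the methylthio member's product, the group stays on C2, the ring carbon bonded to N9.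

Each structure is optimised at B3LYP-D3(BJ)/def2-SVP, and the harmonic frequencies are computed on it at the same level; both members' barriers are counted from the separated molecules; gaps of 1.0 kcal/mol or less are left uncalled; all barriers here come from one level, B3LYP-D3(BJ)/def2-SVP, in the gas phase; 298.15 K and 1 atm, ideal gas, are the conditions of the free energies; at the saddle point the two molecules move as one: of two molecules' translation and rotation only one molecule's is left, and the free energy counts that loss where the electronic energy does not. The members are compared by their exo transition states, and the endo ones are left out. In electronic energy the calculation gives 10.7 kcal/mol for the methylthio member and 11.6 kcal/mol for the hydrogen member; at 0.9 kcal/mol apart the two are too close to call. In free energy, the methylthio member has a barrier of 27.3 kcal/mol and the hydrogen member one of 26.2 kcal/mol; the gap is 1.1 kcal/mol, and the lower barrier is the hydrogen member's. Between electronic energy and free energy the two barriers move by +16.6 kcal/mol (the methylthio member) and +14.6 kcal/mol (the hydrogen member); the gap between the two, counted as the hydrogen member's barrier less the methylthio member's, changes from +0.9 kcal/mol to -1.1 kcal/mol, by 2.0 kcal/mol. Among 509 counted pairs that 516 reactions of the class form, the sizes of the moves have these medians: 15.2 kcal/mol for a barrier, 0.4 kcal/mol for a gap; for eight of ten gaps the move is 0.7 kcal/mol or less; of the 357 pairs whose gap is called in electronic energy, the order in free energy is the same in 325, the reverse in none and too close to call in 32; this pair is among those counted. Should a further pair of this class come up, the gap in free energy is estimated as the gap in electronic energy, plus or minus 0.7 kcal/mol in eight cases of ten; a single barrier is another matter: its median move, 15.2 kcal/mol, is at least twice the gap's, 0.4 kcal/mol; these numbers leave aside how near the harmonic treatment comes to the truth. With 2.0 kcal/mol, the move of this pair's gap lies beyond the allowance of 0.7 kcal/mol; in electronic energy the two are too close to call; in free energy the hydrogen member has the lower barrier.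

How often such an estimate holds was counted on some computed cases of the class; for further cases it may hold less often.

Outside that comparison, on the same geometries, the more reliable ωB97M-V/def2-TZVP gives electronic barriers of 20.4 kcal/mol for the methylthio member and 21.9 kcal/mol for the hydrogen member.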